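The ethyl member: `CC(C)/[CH:9]=[S+:7]/[O-:2].CC[C:1](C)=[CH2:6]>>CC[C@@:1]1(C)[O:2][S:7][C@H:9](C(C)C)[CH2:6]1`. The difluoromethyl member: `CC(C)/[CH:9]=[S+:7]/[O-:2].C[C:1](C(F)F)=[CH2:6]>>CC(C)[C@@H:9]1[S:7][O:2][C@@:1](C)(C(F)F)[CH2:6]1`.

As drawn, from left to right, either reaction is a 1,3-dipolar cycloaddition of a sulfine (a thiocarbonyl oxide) to an alkene.

Same in both: the sulfine partner. C9 carries an isopropyl group and one hydrogen and is double-bonded to S7; S7 has the formal plus charge, and O2, bound to S7, has the formal minus. The alkene also shares its core: a methylene end, C6, double-bonded to C1, and a methyl group on C1. Two bonds form in each reaction, C9-C6 and O2-C1, and no link between atoms breaks as drawn. C9-S7 drops to a single bond, and so does C6-C1. S7 and O2 remain joined, so the atoms C9, S7, O2, C1 and C6 close into a ring of five atoms, and the formal charges are gone.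

One group changes, the remaining substituent on C1: ethyl in the ethyl member, difluoromethyl in the difluoromethyl member. It sits directly on C1, an end of the new bond O2-C1. The two fluorines stand on the group's carbon, next to C1 and outside the ring.

Products: neutral saturated rings with sulfur and oxygen adjacent. C1 bears O2, C6, the methyl group and the varied group; C9 keeps its isopropyl group and binds S7 and C6.

Two barriers that lie 1.0 kcal/mol or less apart count as too close to call; all barriers here are electronic energies in the gas phase; a barrier means, for both members, the height above the separated molecules; no structure is optimised anew for either level: the geometries are those of B3LYP-D3(BJ)/def2-SVP.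

At B3LYP-D3(BJ)/def2-SVP one finds a barrier of 6.5 kcal/mol for the ethyl member and of 4.8 kcal/mol for the difluoromethyl member; the difluoromethyl member's is the lower by 1.7 kcal/mol.

For the ethyl member the barrier at B3LYP-D3(BJ)/def2-TZVP is 14.5 kcal/mol, for the difluoromethyl member it is 14.5 kcal/mol; no gap shows to the tenth: too close to call.

Set against B3LYP-D3(BJ)/def2-SVP, B3LYP-D3(BJ)/def2-TZVP moves the ethyl member's barrier by +8.0 kcal/mol and the difluoromethyl member's by +9.7 kcal/mol; the difluoromethyl member's barrier less the ethyl member's makes a gap of -1.7 kcal/mol before the change and of 0.0 kcal/mol after, a move of 1.7 kcal/mol.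

Taking the counted pairs of the class together, 436 pairs of 356 reactions, a gap moves by 0.9 kcal/mol in the median where a barrier moves by 9.1 kcal/mol (sizes alone), and by 1.5 kcal/mol or less in eight pairs of ten; counted over the 297 pairs whose gap is called at B3LYP-D3(BJ)/def2-SVP: the same order at B3LYP-D3(BJ)/def2-TZVP in 243, the other order in none, too close to call in 54; the count holds this pair too.

For a further pair of this class, carry the gap over from B3LYP-D3(BJ)/def2-SVP to B3LYP-D3(BJ)/def2-TZVP unchanged and allow 1.5 kcal/mol, which covers eight cases of ten; against a gap's 0.9 kcal/mol, a barrier's own median move is 9.1 kcal/mol: twice as much or more; the 1.5 kcal/mol comes from the spread of the gaps' moves and holds nothing of the error of either level.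

This pair's gap moves by 1.7 kcal/mol, beyond the 1.5 kcal/mol that eight of ten keep; the pair's order, called at B3LYP-D3(BJ)/def2-SVP, comes too close to call at B3LYP-D3(BJ)/def2-TZVP.

How often such an estimate holds was counted on some computed cases of the class; for further cases it may hold less often.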